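The groups on and next to the reacting atoms can be read straight off the drawn reaction: `O=c1o[cH:2][cH:3][c:7](C(F)(F)F)[cH:1]1.CC(=O)[C:9]#[CH:4]>>CC(=O)[C:9]1=[CH:4][C@@H:1]2C(=O)O[C@H:2]1[CH:3]=[C:7]2C(F)(F)F`. On the left stands a six-membered ring, a pyranone, and beside it a small alkyne. Going round the ring, the lactone carbonyl carbon is bonded to the ring oxygen on one side and to C1 on the other. C1 carries a hydrogen. The ring oxygen is bonded to C2, which also carries a hydrogen. Between these two carbons run C7 and C3. C7, the neighbour of C1, carries the trifluoromethyl group, and C3, the neighbour of C2, carries a hydrogen. Written with localised double bonds, the ring has them at C1-C7 and C3-C2, so C1 and C2 are the two ends of a diene. The alkyne has two ends as well. C4 is its terminal carbon and carries a hydrogen, and C9 carries the acetyl group.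

Now the product. The alkyne can add to the ends of the diene in two ways round, and the drawn product has C4 on C1 and C9 on C2. The carbon with the acetyl group thus ends up bonded to the carbon that carries the ring oxygen. C1-C4 and C2-C9 form in the same step. Inside the old ring, C7-C3 rises to a double bond, and C1-C7 and C3-C2 each drop to a single bond. C4-C9 drops to a double bond. What comes out is a bridged bicycle. C1 and C2 are the bridgeheads, and three bridges of two atoms each span them: the lactone carbonyl carbon and oxygen; C7 and C3, with the trifluoromethyl group still on C7; and C4 and C9, with the acetyl group still on C9.

Energies are electronic, at B3LYP-D3(BJ)/def2-SVP; the barrier is counted from the complex of the two partners; each number in a solvent rests on single points at the gas-phase geometries and is set against the gas phase; 0.5 kcal/mol or less counts as about the same. For this step the calculation finds a barrier of 23.2 kcal/mol in the gas phase. For acetonitrile, the conductor-like model lowers the barrier by 2.1 kcal/mol; SMD lowers it by 2.6 kcal/mol. For toluene, the conductor-like model lowers the barrier by 1.2 kcal/mol; SMD lowers it by 1.6 kcal/mol. Of the two solvents in the conductor-like model, acetonitrile gives the lower barrier, by 0.9 kcal/mol. By charge is meant the IAO charge. The labelled atoms are C1, C2, C3 and C7 of the pyranone ring and C4 and C9 of the alkyne; at them C1-C4 and C2-C9 form, C7-C3 rises to a double bond, C1-C7 and C3-C2 drop to a single bond, and C4-C9 drops to a double bond. At the transition state the labelled atoms bear about as much charge, signs aside, as at the reactant end of the path. Take 100 steps computed alike whose labelled atoms bear about as much charge, signs aside, at the transition state: acetonitrile in the conductor-like model lowers the barrier in 51 of them, leaves it about the same in 33 and raises it in 16; this step is among the 51 with the lower barrier; in SMD acetonitrile lowers this step's barrier.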